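Which number is "the barrier" of this step, when one saddle point can be quoted in several ways?

Start with the bonds, read off the drawn reaction `CO[C:7](=[S:8])[O:5][c:3]1ccc(N(C)C(C)=O)cc1>>CO[C:7]([S:8][c:3]1ccc(N(C)C(C)=O)cc1)=[O:5]`: C3-S8 forms and C3-O5 breaks. In the same step C7-S8 drops to a single bond and O5-C7 rises to a double bond. The step drawn here, read from left to right, is a 1,3 shift of an aryl group from oxygen to sulfur in O-aryl thiono compounds.

Your question now splits into three smaller ones. How high does the saddle point stand? Which kind of energy is being quoted? From which starting point is the height counted?

We need a convention before any number. Unless something else is named, an energy here is an electronic energy at ωB97M-V/def2-TZVP on geometries from B3LYP-D3(BJ)/def2-SVP in the gas phase and a barrier is counted from the reactant at its lowest located minimum. For this step the calculation finds a 45.1 kcal/mol barrier above the reactant at its lowest located minimum, in electronic energy at ωB97M-V/def2-TZVP//B3LYP-D3(BJ)/def2-SVP in the gas phase.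

Now take the kinds of energy one at a time, beginning from that bare electronic number. Zero-point energy comes in next, and the step then carries a 43.4 kcal/mol barrier above the reactant at its lowest located minimum, in electronic energy with zero-point energy at ωB97M-V/def2-TZVP//B3LYP-D3(BJ)/def2-SVP in the gas phase. Enthalpy is the next kind, and there the step has a 43.3 kcal/mol barrier above the reactant at its lowest located minimum, in enthalpy at ωB97M-V/def2-TZVP//B3LYP-D3(BJ)/def2-SVP in the gas phase. Free energy comes after it, and the harmonic treatment gives a 45.0 kcal/mol barrier above the reactant at its lowest located minimum, in free energy (harmonic, 1 atm) at ωB97M-V/def2-TZVP//B3LYP-D3(BJ)/def2-SVP in the gas phase. Going from electronic energy to free energy (harmonic, 1 atm) at B3LYP-D3(BJ)/def2-SVP in the gas phase moves the barrier, counted from the reactant at its lowest located minimum, by 0.1 kcal/mol: the two values count as about the same.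

The soft vibrations can be handled in another way. The treatment of low modes after Grimme gives each vibration an entropy between that of a harmonic oscillator and that of a free rotor, closer to the rotor the softer the vibration, while zero-point energy and enthalpy stay harmonic. With that treatment the step has a 43.9 kcal/mol barrier above the reactant at its lowest located minimum, in free energy (low modes after Grimme, 1 atm) at ωB97M-V/def2-TZVP//B3LYP-D3(BJ)/def2-SVP in the gas phase.

The standard state is the last choice among the kinds of energy. For the harmonic treatment, the change of standard state brings us to a 45.0 kcal/mol barrier above the reactant at its lowest located minimum, in free energy (harmonic, 1 M) at ωB97M-V/def2-TZVP//B3LYP-D3(BJ)/def2-SVP in the gas phase. For the treatment of low modes, it brings us to a 43.9 kcal/mol barrier above the reactant at its lowest located minimum, in free energy (low modes after Grimme, 1 M) at ωB97M-V/def2-TZVP//B3LYP-D3(BJ)/def2-SVP in the gas phase.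

That leaves the starting point of the count. So far every number has been counted from the zero of the convention above. The path has a minimum at its reactant end, and that minimum is a starting point of its own. Here the step has a 41.0 kcal/mol barrier above the minimum at the reactant end of the path, in electronic energy at ωB97M-V/def2-TZVP//B3LYP-D3(BJ)/def2-SVP in the gas phase.

Where does the step lead? It ends at `CO[C:7](=[O:5])[S:8][c:3]1ccc(N(C)C(C)=O)cc1`, with the ring now on sulfur and a carbon-oxygen double bond at C7. The step has a reaction energy of -16.9 kcal/mol between the minima at the two ends of the path, in electronic energy at B3LYP-D3(BJ)/def2-SVP in the gas phase. The step also has a reaction energy of -18.8 kcal/mol between the minima at the two ends of the path, in electronic energy at ωB97M-V/def2-TZVP//B3LYP-D3(BJ)/def2-SVP in the gas phase.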